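`COC[N+:8]([BH-:5](C)C)=[C:4](C)C`

Boron B5 carries two methyl groups and the hydrogen H5. Carbon C4 carries two methyl groups and is drawn with a double bond to nitrogen N8, and N8 also holds B5 and a methoxymethyl group. The formal charges sit on this pair of atoms: plus on N8, minus on B5. The reaction as drawn is `COC[N+:8]([BH-:5](C)C)=[C:4](C)C>>COC[N:8]([B:5](C)C)[CH:4](C)C`.

The step drawn here, read from left to right, is a hydride shift from boron to carbon in the Lewis adduct of a borane and an imine. The step starts from the Lewis adduct of the borane and the imine, and the B-N bond stays; this calculation treats that adduct alone, in the gas phase.

Comparing the two sides, H5 leaves B5 and arrives on C4. The H5-C4 bond forms, the B5-H5 bond breaks, and C4-N8 drops to a single bond. On the right-hand side the formal charges are gone.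

How high is the saddle point of this step? How much does that height depend on the kind of energy quoted? From where is it counted? And where does the step end?

For the numbers that come next, the level is ωB97M-V/def2-TZVP//B3LYP-D3(BJ)/def2-SVP in the gas phase and the energies are given in electronic energy, unless something else is named; a barrier is counted from the reactant at its lowest located minimum. The calculation puts the saddle point at a barrier of 23.8 kcal/mol in electronic energy above the reactant at its lowest located minimum at ωB97M-V/def2-TZVP//B3LYP-D3(BJ)/def2-SVP in the gas phase.

Now for the other kinds of energy, one at a time. Zero-point energy is the vibrational energy that a molecule keeps even in its lowest state. Once that term is included, the saddle point stands at a barrier of 22.5 kcal/mol in electronic energy with zero-point energy above the reactant at its lowest located minimum at ωB97M-V/def2-TZVP//B3LYP-D3(BJ)/def2-SVP in the gas phase. Going from electronic energy to electronic energy with zero-point energy at B3LYP-D3(BJ)/def2-SVP in the gas phase lowers the barrier, counted from the reactant at its lowest located minimum, by 1.3 kcal/mol.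

Enthalpy is the next kind on the list, with a barrier of 22.1 kcal/mol in enthalpy above the reactant at its lowest located minimum at ωB97M-V/def2-TZVP//B3LYP-D3(BJ)/def2-SVP in the gas phase. Going from electronic energy to enthalpy at B3LYP-D3(BJ)/def2-SVP in the gas phase lowers the barrier, counted from the reactant at its lowest located minimum, by 1.7 kcal/mol.

Free energy comes after that, and the harmonic treatment has a barrier of 23.3 kcal/mol in free energy (harmonic, 1 atm) above the reactant at its lowest located minimum at ωB97M-V/def2-TZVP//B3LYP-D3(BJ)/def2-SVP in the gas phase. Going from electronic energy to free energy (harmonic, 1 atm) at B3LYP-D3(BJ)/def2-SVP in the gas phase moves the barrier, counted from the reactant at its lowest located minimum, by 0.5 kcal/mol, which counts as about the same.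

Treating the low modes after Grimme brings a barrier of 23.0 kcal/mol in free energy (low modes after Grimme, 1 atm) above the reactant at its lowest located minimum at ωB97M-V/def2-TZVP//B3LYP-D3(BJ)/def2-SVP in the gas phase. Going from electronic energy to free energy (low modes after Grimme, 1 atm) at B3LYP-D3(BJ)/def2-SVP in the gas phase moves the barrier, counted from the reactant at its lowest located minimum, by 0.8 kcal/mol, which counts as about the same.

The standard state is the last choice to look at. The harmonic free energy at this new standard state is a barrier of 23.3 kcal/mol in free energy (harmonic, 1 M) above the reactant at its lowest located minimum at ωB97M-V/def2-TZVP//B3LYP-D3(BJ)/def2-SVP in the gas phase. With the Grimme treatment, the same standard state has a barrier of 23.0 kcal/mol in free energy (low modes after Grimme, 1 M) above the reactant at its lowest located minimum at ωB97M-V/def2-TZVP//B3LYP-D3(BJ)/def2-SVP in the gas phase.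

What about the starting point of the count? The minimum at the reactant end of the path is a starting point of its own, and the calculation has a barrier of 23.8 kcal/mol in electronic energy above the minimum at the reactant end of the path at ωB97M-V/def2-TZVP//B3LYP-D3(BJ)/def2-SVP in the gas phase.

That leaves the far end of the step. The step comes with a -32.1 kcal/mol reaction energy in electronic energy between the minima at the two ends of the path at ωB97M-V/def2-TZVP//B3LYP-D3(BJ)/def2-SVP in the gas phase. The calculation also has a -31.7 kcal/mol reaction energy in electronic energy between the minima at the two ends of the path at B3LYP-D3(BJ)/def2-SVP in the gas phase.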